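`CC(C)/[CH:6]=[S+:2]/[O-:8].COC[C:7](C)=[CH2:5]`

Five atoms make up the ring in which the bonds change: C6, S2, O8, C5 and C7. The reaction as drawn is `CC(C)/[CH:6]=[S+:2]/[O-:8].COC[C:7](C)=[CH2:5]>>COC[C@:7]1(C)[C@H:6](C(C)C)[S:2][O:8][CH2:5]1`. The step drawn here, read from left to right, is a 1,3-dipolar cycloaddition of a sulfine (a thiocarbonyl oxide) to an alkene.

I start with what the drawing tells me. On the left, C6 carries a hydrogen and an isopropyl group and is double-bonded to S2, which holds the formal plus charge; O8, bonded to S2, holds the formal minus charge. In the other partner, C7 carries a methyl group and a methoxymethyl group and is double-bonded to C5, a methylene end. The ether oxygen of the methoxymethyl group is not among the atoms that change bonds. Two bonds form: C6-C7 and O8-C5. From the drawing, C6-S2 drops to a single bond, and C7-C5 drops to a single bond. No atom leaves: everything on the left reappears in the product. In the product ring, the sulfur stays bonded to C6 and to O8, and C5 is a ring methylene bonded to O8. C6 and C7 are both stereocentres in the product as drawn. The calculation follows the exo path, with the methyl group on C7 as the reference group.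

Two conventions apply to the numbers that come. The bond orders are of Wiberg's kind, in the IAO basis. For the energies, energies are given in electronic energy at B3LYP-D3(BJ)/def2-SVP in the gas phase, unless something else is named, and a barrier is counted from the complex of the two partners. Along the path the bonds change in one stage.

Where along the path does the transition state lie? The transition state lies at 48% of the stretch of the path in which the bonds change. How long are C6-C7 and O8-C5 at that spot? At 48% of the stretch of the path in which the bonds change the electronic energy at B3LYP-D3(BJ)/def2-SVP in the gas phase is 20.1 kcal/mol above the complex of the two partners, with C6-C7 at 2.27 Å (bond order 0.36), O8-C5 at 2.07 Å (0.38).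

How high is the barrier to get there? The climb comes out as a 20.1 kcal/mol barrier in electronic energy above the complex of the two partners at B3LYP-D3(BJ)/def2-SVP in the gas phase. Beside it stands a 28.3 kcal/mol barrier in electronic energy above the complex of the two partners at ωB97M-V/def2-TZVP//B3LYP-D3(BJ)/def2-SVP in the gas phase.

Is the transition state early or late? Judged by how far the bond changes have come at the transition state, 38% on average (under 40% early, over 60% late), the transition state is early; the per cent of the stretch says where it lies on the way, which is another measure.

Stay with C6-C7 and O8-C5 on the far side of the transition state. At 98% of the stretch of the path in which the bonds change the electronic energy at B3LYP-D3(BJ)/def2-SVP in the gas phase is 17.8 kcal/mol below the complex of the two partners, with C6-C7 at 1.74 Å (bond order 0.90), O8-C5 at 1.52 Å (0.92).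

At 98% of that stretch the path is not yet at its end: the energy there lies 11.5 kcal/mol above the minimum at the product end of the path. The calculation gives a reaction energy in electronic energy between the minima at the two ends of the path at B3LYP-D3(BJ)/def2-SVP in the gas phase that comes to -29.3 kcal/mol. The def2-SVP basis is too small for the bonds of oxidised sulfur. On the same geometries the more reliable ωB97M-V/def2-TZVP gives this step a reaction energy of -24.9 kcal/mol.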